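The azide `COC(=O)C[N:6]=[N+:3]=[N-:5]` carries a methylene group with the ester group on N6, and its terminal nitrogen is N5. Its partner in the methyl member, `C/[CH:4]=[CH:2]/C`, has a methyl group on each alkene carbon, C2 and C4. The partner in the formyl member, `C/[CH:2]=[CH:4]/C=O`, keeps the methyl group on C2 and has a formyl group on C4. The methyl member as drawn is `COC(=O)C[N:6]=[N+:3]=[N-:5].C/[CH:4]=[CH:2]/C>>COC(=O)C[N:6]1[N:3]=[N:5][C@H:2](C)[C@H:4]1C`. Two bonds form, N6-C4 and N5-C2, and C4-C2 and N6-N3 drop to single bonds, so N6, N3, N5, C2 and C4 close a five-membered ring. The one change sits on C4, an atom that gains a bond.

The forecaster reasoned that a conjugated formyl group should make the alkene electron-poor and lower its accepting orbital. It argued that conjugation should make C2 electrophilic for the terminal nitrogen N5, mistaking N5 for the nucleophilic end, which in an azide is the substituted nitrogen, N6. The forecaster thought the methyl member would have only weak alkyl donation to help it. The forecaster expected the formyl member to have the lower barrier, and it put a figure on the gap.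

What follows is electronic energy at ωB97M-V/def2-TZVP on geometries from B3LYP-D3(BJ)/def2-SVP in the gas phase, with each barrier counted from the separated molecules, wherever nothing else is named. The direction: the blind forecast that the formyl member would have the lower barrier holds: the barrier in electronic energy above the separated molecules at ωB97M-V/def2-TZVP//B3LYP-D3(BJ)/def2-SVP in the gas phase for the methyl member, 20.3 kcal/mol, is higher than that for the formyl member, 16.9 kcal/mol. As for the size, the blind forecast of 4.0 kcal/mol for the gap by which the formyl member would lie below the other, both barriers taken in electronic energy above the separated molecules at ωB97M-V/def2-TZVP//B3LYP-D3(BJ)/def2-SVP in the gas phase, came out 0.6 kcal/mol too large, which counts as a hit. In the calculation, the barrier in electronic energy above the separated molecules at ωB97M-V/def2-TZVP//B3LYP-D3(BJ)/def2-SVP in the gas phase of the formyl member lies 3.4 kcal/mol below that of the methyl member. For comparison, the barrier in electronic energy above the separated molecules at B3LYP-D3(BJ)/def2-SVP in the gas phase for the formyl member, 10.4 kcal/mol, is lower than that for the methyl member, 13.7 kcal/mol. For the whole step, the reaction energy in electronic energy between the separate, relaxed molecules of the two sides at ωB97M-V/def2-TZVP//B3LYP-D3(BJ)/def2-SVP in the gas phase for the methyl member, -34.1 kcal/mol, is lower than that for the formyl member, -29.7 kcal/mol.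

In each transition state the reacting atoms form a ring of five atoms, and the formyl member has its carbonyl group s-trans, with the oxygen on the side of its bond to C4 away from the double bond C4-C2. The charges are IAO charges and the bond orders are of Wiberg's kind, in the IAO basis, at B3LYP-D3(BJ)/def2-SVP. The transition state is early in both members. Across the forming bonds, the two members are about the same in the mean share of their change in bond order that the two forming bonds have made, the charge on N5 and the synchronicity, all at the transition state.

The charges on the atoms of the new bonds remain to be read. At the carbon that bears the changed group, the charge on C4 at the transition state of the formyl member, -0.16 e, is more negative than that at the transition state of the methyl member, -0.08 e. At the other alkene carbon, the charge on C2 at the transition state of the formyl member, -0.10 e, is more positive than that at the transition state of the methyl member, -0.13 e. At the azide nitrogen that bonds to C4, the charge on N6 at the transition state of the methyl member, -0.23 e, is more negative than that at the transition state of the formyl member, -0.18 e. Which charge at the transition state goes along with the barrier in this pair?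

In this pair the lower barrier in electronic energy above the separated molecules at ωB97M-V/def2-TZVP//B3LYP-D3(BJ)/def2-SVP in the gas phase goes with the less negative charge on N6 at the transition state.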